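Here is the reaction as drawn: `CO[C@@H:7]1[CH:5]=[CH:3][O:6]1>>CO/[CH:7]=[CH:5]/[CH:3]=[O:6]`. What sits on or next to the reacting atoms? C7 carries a methoxy group and one hydrogen, and you see a defined configuration drawn at that carbon. C5 and C3 each carry one hydrogen, and O6 carries no substituent at all. The methoxy group is the one substituent in the whole molecule. Count the ring on the left: C7, C5, C3 and O6, four atoms, with the double bond between C5 and C3 and with O6 joined to both C3 and C7. As drawn, from left to right, this step is a four-electron ring opening of a 2H-oxete.

Which bonds change, then? Start at O6, the atom that links the two ends of the carbon chain in the ring. O6-C7 breaks, and that is the one bond you lose outright. How many bonds form between atoms that were apart on the left? None: all the remaining changes lie in bonds already drawn. The methyl carbon of the methoxy group and the oxygen beside it take part in none of them. O6-C3 rises to a double bond, which gives C3 an aldehyde group with its one hydrogen. C3-C5 drops to a single bond. C5-C7 rises to a double bond, and C7 now bears the methoxy group and its hydrogen at one end of that double bond, with no stereocentre there. How is the new double bond drawn? It is drawn trans, with the methoxy group on C7 and the aldehyde carbon C3 on opposite sides of C5-C7. The ring is gone: on the right you have an open chain of three carbons, with O6 at one end and the methoxy group at the other.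

B3LYP-D3(BJ)/def2-SVP, gas phase, for energies, geometries and harmonic frequencies alike; in this class one molecule passes through the saddle point, and both barriers count from the reactant at its lowest located minimum. Zero-point energy is what a molecule's vibrations keep at absolute zero; a barrier takes in its change from starting point to saddle point. This reaction's barrier: 10.3 kcal/mol in electronic energy, 9.2 kcal/mol with zero-point energy; the correction is -1.1 kcal/mol. In the 212 reactions counted for this class the median correction is -1.8 kcal/mol, four in five from -2.0 kcal/mol to -1.3 kcal/mol. Taking 1.8 kcal/mol off the electronic barrier of each of these reactions gave the one with zero-point energy to within 0.5 kcal/mol in at least four cases in five: the margin to keep. 10.3 kcal/mol less 1.8 kcal/mol leaves 8.5 kcal/mol; computed: 9.2 kcal/mol; the gap, 0.7 kcal/mol, lies outside the margin.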